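`O=[S@:4]1[CH2:9][CH:2]=[CH:8][C@@H:1](c2ccc(F)cc2)[O:3]1`

A: Start with the ring of six atoms, read round from the sulfur: S4, O3, C1, C8, C2, C9, and back to S4. The reaction as drawn is `O=[S@:4]1[CH2:9][CH:2]=[CH:8][C@@H:1](c2ccc(F)cc2)[O:3]1>>O=[S:4]=[O:3].Fc1ccc(/[CH:1]=[CH:8]\[CH:2]=[CH2:9])cc1`.

B: Walk me round that ring. What does each atom carry?

A: S4 is bonded to O3 and C9 inside the ring and carries a further oxygen outside it, drawn with a double bond. O3 links S4 to C1. C1 carries one hydrogen and the fluorophenyl group, with the fluorine para to the point of attachment. C8 and C2 are joined by the double bond of the ring. C9 is a methylene carbon between C2 and S4.

B: And on the right of the arrow?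

A: Two molecules. One is sulfur dioxide, made up of S4, O3 and the outer oxygen. The other is a chain of four carbons, C1, C8, C2 and C9, with the fluorophenyl group on C1 and a methylene end at C9.

B: So which bonds does the arrow ask to change?

A: Two bonds break, C9-S4 and C1-O3. C2-C8 drops to a single bond. C9-C2 and C8-C1 each rise to a double bond, and O3-S4 rises to a double bond as well. Each new double bond sits on a pair of atoms already joined in the ring.

A: The step drawn here, read from left to right, is a retro-hetero-Diels-Alder loss of sulfur dioxide from a sultine to a diene.

B: What do the energies and bond orders in this account stand for?

A: Barriers are counted from the minimum at the reactant end of the path; unless something else is named they are given in electronic energy, in the gas phase, at B3LYP-D3(BJ)/def2-SVP. By bond order is meant the Wiberg bond order in the IAO basis, by charge the IAO charge.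

B: Take C9-S4 and C1-O3, the two bonds that break. What are their lengths and orders partway along the path?

A: 27% into the stretch of the path in which the bonds change, the electronic energy at B3LYP-D3(BJ)/def2-SVP in the gas phase stands at 15.3 kcal/mol above the minimum at the reactant end of the path; C9-S4 is 2.15 Å long (bond order 0.59), C1-O3 is 1.83 Å long (0.57).

B: Where does the transition state lie?

A: The transition state comes at 40% of the stretch of the path in which the bonds change.

B: How far have the bond changes come there?

A: Judged by how far the bond changes have come at the transition state, 54% on average (under 40% early, over 60% late), the transition state is central; the per cent of the stretch says where it lies on the way, which is another measure.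

B: And how high does it stand?

A: The calculation gives a barrier of 17.6 kcal/mol in electronic energy above the minimum at the reactant end of the path at B3LYP-D3(BJ)/def2-SVP in the gas phase. Beside it stands a barrier of 23.7 kcal/mol in electronic energy above the minimum at the reactant end of the path at ωB97M-V/def2-TZVP//B3LYP-D3(BJ)/def2-SVP in the gas phase. The path has a single stage.

B: What do C9-S4 and C1-O3 look like further along?

A: 76% into the stretch of the path in which the bonds change, the electronic energy at B3LYP-D3(BJ)/def2-SVP in the gas phase stands at 11.4 kcal/mol above the minimum at the reactant end of the path; C9-S4 is 2.56 Å long (bond order 0.17), C1-O3 is 2.39 Å long (0.09). The point at 76% of that stretch is not the path's end: its energy stands 5.8 kcal/mol above the minimum at the product end of the path. The step has a reaction energy of 5.6 kcal/mol in electronic energy between the minima at the two ends of the path at B3LYP-D3(BJ)/def2-SVP in the gas phase.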